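The drawing to start from is `N#Cc1ccc([C:9]2=[C:4](Cl)[C@H:2]3CC[C@@H:5]2[C:6]3=[O:8])cc1>>N#Cc1ccc([C:9]2=[CH:5]CC[CH:2]=[C:4]2Cl)cc1.[C-:6]#[O+:8]`. On the left, C4 carries the chlorine and C9 carries a phenyl ring with a cyano group at its para position, and these two carbons are joined by the one alkene double bond. Next to them stand the two bridgehead carbons: C2 is bonded to C4, and C5 is bonded to C9. A chain of two methylene groups links C2 and C5 on one side, and C6 links them on the other as a one-atom bridge. C6 is a ketone carbon, double-bonded to O8. Counting round C9, C4, C2, the two methylene carbons and C5 gives a six-membered ring; the path through C6 gives a five-membered ring made of C2, C4, C9, C5 and C6.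

On the right the bridge is gone. C6 and O8 leave as carbon monoxide, and what remains is the six-membered ring with no ketone. C2-C6 and C5-C6 break in the same step, so two bonds are lost and nothing new is joined to the ring. The ring keeps its chlorine on C4 and its aryl group on C9. Inside the ring, C2-C4 rises to a double bond, C9-C5 rises to a double bond, and C4-C9 drops to a single bond. The product is a conjugated diene, and the two methylene carbons are untouched. How high is the barrier to pushing C6 and O8 out of the bridge?

Energies are electronic, at B3LYP-D3(BJ)/def2-SVP; the barrier is counted from the minimum at the reactant end of the path; each number in a solvent rests on single points at the gas-phase geometries and is set against the gas phase; 0.5 kcal/mol or less counts as about the same. The calculation finds a barrier of 35.4 kcal/mol in the gas phase for this departure of C6 and O8 from the bridge. The conductor-like model raises the barrier by 1.3 kcal/mol in acetonitrile and raises it by 0.7 kcal/mol in toluene. SMD raises the barrier by 2.4 kcal/mol in acetonitrile and raises it by 2.0 kcal/mol in toluene. As drawn, C2 and C5 each carry one hydrogen and stand one bond from C6. The two continuum models part most for toluene: SMD gives a barrier 1.3 kcal/mol higher than the conductor-like model. As drawn, the chlorine on C4 and the aryl group on C9 stay in place from reactant to product. The charges are IAO charges. The labelled atoms are the bridgehead carbons C2 and C5, the ketone carbon C6 and its oxygen O8, and the alkene carbons C4 and C9; at them C2-C6 and C5-C6 break, C2-C4 and C9-C5 rise to double bonds, C4-C9 drops to a single bond, and C6-O8 rises to the triple bond of carbon monoxide. At the transition state the labelled atoms bear 0.42 e less charge, signs aside, than at the reactant end of the path. In every 100 steps computed alike whose labelled atoms bear over 0.10 e less charge, signs aside, at the transition state, acetonitrile in the conductor-like model lowers the barrier in 31, raises it in 33 and leaves it about the same in 36: this step belongs to the 33 with the higher barrier; in SMD acetonitrile raises this step's barrier.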